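`OC[C:6](/[CH:2]=[CH:1]\[CH:8]=[CH2:7])=[CH2:3]>>OC[C:6]1=[CH:2][CH:1]=[CH:8][CH2:7][CH2:3]1`

`NC(=O)[C:6](/[CH:2]=[CH:1]\[CH:8]=[CH2:7])=[CH2:3]>>NC(=O)[C:6]1=[CH:2][CH:1]=[CH:8][CH2:7][CH2:3]1`

Each of the two reactions drawn here, read from left to right, is a 6 pi electrocyclic ring closure.

Same in both, the hydroxymethyl member and the carbamoyl member: an open chain of six carbons, running C3, C6, C2, C1, C8, C7, with three conjugated double bonds, so each reactant is a triene. Methylene carbons C3 and C7 are the chain ends. C7-C3 forms and closes the ring. No bond breaks outright; the rest is reshuffling within the chain. C7-C8, C1-C2 and C6-C3 each drop to a single bond, and C8-C1 and C2-C6 each rise to a double bond. The one thing changed is the group on C6: hydroxymethyl in the hydroxymethyl member, carbamoyl in the carbamoyl member. Note for later: C6 is no end of the new bond, but it is directly bonded to C3, which is. Each product is a cyclohexadiene, a six-membered carbon ring that still carries its group.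

Two barriers that lie 1.0 kcal/mol or less apart count as too close to call; no structure is optimised anew in the solvent model: the geometries are the gas-phase ones; all barriers here are electronic energies from one level, B3LYP-D3(BJ)/def2-SVP; a barrier means, for both members, the height above the reactant at its lowest located minimum.

In the gas phase one finds a barrier of 26.0 kcal/mol for the hydroxymethyl member and of 24.3 kcal/mol for the carbamoyl member: the carbamoyl member has the lower barrier, by 1.7 kcal/mol.

In a conductor-like polarizable continuum model of acetonitrile, the hydroxymethyl member has a barrier of 25.8 kcal/mol and the carbamoyl member one of 23.6 kcal/mol; between the two lies a gap of 2.2 kcal/mol, the carbamoyl member being the lower.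

From the gas phase to the conductor-like model of acetonitrile the hydroxymethyl member's barrier moves by -0.2 kcal/mol and the carbamoyl member's by -0.7 kcal/mol; the carbamoyl member's barrier less the hydroxymethyl member's makes a gap of -1.7 kcal/mol before the change and of -2.2 kcal/mol after, a move of 0.5 kcal/mol.

For the 108 pairs counted in this class, which 88 reactions make up, the sizes of the moves have these medians: 0.2 kcal/mol for a barrier, 0.2 kcal/mol for a gap; for eight of ten gaps the move is 0.5 kcal/mol or less; where the gap is called in the gas phase, in 74 pairs, the order holds in the conductor-like model of acetonitrile in 67, turns in none and is too close to call in 7; this pair is among those counted.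

Should a further pair of this class come up, what the gap is in the gas phase serves as the estimate in the conductor-like model of acetonitrile, and eight of ten stay within 0.5 kcal/mol of that; the barriers themselves move no further in this class: 0.2 kcal/mol in the median against 0.2 kcal/mol; none of these numbers says how accurate the continuum model is.

Worked on this pair: a move of 0.5 kcal/mol, within the allowance of 0.5 kcal/mol; and the order stands: the lower barrier is the carbamoyl member's in the gas phase and in the conductor-like model of acetonitrile.

How often such an estimate holds was counted on some computed cases of the class; for further cases it may hold less often.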